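Which groups sit on the reacting atoms in `c1ccc([CH:9]=[N+:6]=[N-:5])cc1.C1COC([C:4]#[CH:8])O1>>c1ccc([C@@H:9]2[N:6]=[N:5][CH:8]=[C:4]2C2OCCO2)cc1`? C9 bears a phenyl ring and one hydrogen, and N6 links it to the end nitrogen N5. C4 bears a dioxolane ring, joined through that ring's acetal carbon, and C8 bears one hydrogen.

What must change to get from these partners to the product? C9-C4 forms and N5-C8 forms, so a new five-membered ring closes through C9, N6, N5, C8 and C4. C9-N6 drops to a single bond, and C4-C8 drops to a double bond. The step drawn here, read from left to right, is a 1,3-dipolar cycloaddition of a diazo compound to an alkyne.

What should the structures lead one to anticipate, for the climb and for the end of the path? The forecaster reasoned that the phenyl group on C9 would make the diazo carbon a softer and less reactive nucleophile. It judged that the acetal on C4 would offer little of the activation of an ester or ketone. The forecaster concluded that the alkyne would be close to an unactivated one. One would expect a barrier above those of activated partners and below those of deactivated ones. The forecaster reasoned that two new single bonds in place of two pi bonds should release much energy. It argued that the weak alkyne pi bond and the conjugation kept in the product should add to this. It expected the lost stabilization of the diazo group and the closing of the ring to offset part of it.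

How high is the saddle point? Unless the sentence names something else, read every energy as electronic energy at ωB97M-V/def2-TZVP on geometries from B3LYP-D3(BJ)/def2-SVP in the gas phase and every barrier as measured from the complex of the two partners. The calculation arrives at a barrier that comes to 17.9 kcal/mol in electronic energy above the complex of the two partners at ωB97M-V/def2-TZVP//B3LYP-D3(BJ)/def2-SVP in the gas phase. The blind forecast of 16.0 kcal/mol for the barrier in electronic energy above the complex of the two partners at ωB97M-V/def2-TZVP//B3LYP-D3(BJ)/def2-SVP in the gas phase lies 1.9 kcal/mol under the calculated value and counts as a hit.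

What do other levels of theory make of the same structures? Keeping the structures of the saddle point and of the minima on both sides as B3LYP-D3(BJ)/def2-SVP gave them, the barrier in electronic energy above the complex of the two partners in the gas phase is 16.0 kcal/mol at B3LYP-D3(BJ)/def2-SVP, 19.7 kcal/mol at M06-2X/def2-TZVP, 14.9 kcal/mol at PBE0-D3(BJ)/def2-SVP, 18.8 kcal/mol at ωB97X-D/6-311+G(d,p) and 17.9 kcal/mol at ωB97M-V/def2-TZVP. Taken one at a time, in electronic energy in the gas phase, the change from B3LYP-D3(BJ)/def2-SVP to M06-2X/def2-TZVP//B3LYP-D3(BJ)/def2-SVP raises the barrier, counted from the complex of the two partners, by 3.7 kcal/mol. Then, in electronic energy in the gas phase, the change from B3LYP-D3(BJ)/def2-SVP to ωB97X-D/6-311+G(d,p)//B3LYP-D3(BJ)/def2-SVP raises the barrier, counted from the complex of the two partners, by 2.8 kcal/mol. Finally, in electronic energy in the gas phase, the change from B3LYP-D3(BJ)/def2-SVP to PBE0-D3(BJ)/def2-SVP//B3LYP-D3(BJ)/def2-SVP lowers the barrier, counted from the complex of the two partners, by 1.1 kcal/mol.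

Where does the step lead? The path ends in the ring `C1=C(C2OCCO2)[C@H](c2ccccc2)N=N1`. The geometry's own level gives a reaction energy of -45.9 kcal/mol in electronic energy between the minima at the two ends of the path at B3LYP-D3(BJ)/def2-SVP in the gas phase. The calculation also yields a reaction energy of -50.9 kcal/mol in electronic energy between the minima at the two ends of the path at ωB97M-V/def2-TZVP//B3LYP-D3(BJ)/def2-SVP in the gas phase. The blind forecast of -50.0 kcal/mol for the reaction energy in electronic energy between the minima at the two ends of the path at ωB97M-V/def2-TZVP//B3LYP-D3(BJ)/def2-SVP in the gas phase lies 0.9 kcal/mol over the calculated value and counts as a hit.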